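`Br[c:4]1[cH:2][cH:3]o[cH:1]1.CC1(C)CC(C)(C)[C:8]1=[S:7]`

The two reactions differ in one group: the substituent on C4 of the five-membered ring is a bromo group in one member and a cyano group in the other. Everything else stays as it is. The bromo member, with its labelled atoms, runs `Br[c:4]1[cH:2][cH:3]o[cH:1]1.CC1(C)CC(C)(C)[C:8]1=[S:7]>>CC1(C)CC(C)(C)[C:8]12[C@H:3]1O[C@H:1]([C:4](Br)=[CH:2]1)[S:7]2`. The cyano member starts from `N#Cc1ccoc1` and meets the same partner, `CC1(C)CC(C)(C)C1=S`.

Reading the drawing, two bonds form in the step: C3-C8 and C1-S7. C3 and C1 are the two ring carbons bonded to the oxygen. Around them the bonding shifts: C2-C4 rises to a double bond, C3-C2 and C4-C1 each drop to a single bond, and C8-S7 drops to a single bond.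

Where does the change sit? C4 itself forms no new bond. It is bonded directly to C1, an atom that takes a new bond, and it reaches C3 by way of C2.

Three things are open. Does the barrier change when the group is swapped, and in which direction? Does C1-S7, the new bond beside the group, answer differently from C3-C8? And where does each member end up?

Start with the barrier. Here the level is ωB97M-V/def2-TZVP//B3LYP-D3(BJ)/def2-SVP in the gas phase, energies are told in electronic energy and a barrier is measured from the separated molecules, save where something else is named. From the bromo member to the cyano member the barrier in electronic energy above the separated molecules at ωB97M-V/def2-TZVP//B3LYP-D3(BJ)/def2-SVP in the gas phase goes up by 1.8 kcal/mol, from 17.6 kcal/mol to 19.4 kcal/mol.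

With the two heights in hand, the transition states come next. The bond orders are of Wiberg's kind, in the IAO basis, at B3LYP-D3(BJ)/def2-SVP. The group stands on C4, and C4 is bonded to C1. The next bond to ask about is C1-S7, and then C3-C8.

How much of its change in bond order has each of these bonds made in the bromo member, and how much in the cyano member? The two members are about the same in the mean share of their change in bond order that the two forming bonds have made, the share of its change in bond order that C3-C8 has made and the share of its change in bond order that C1-S7 has made, all at the transition state.

Inside the cyano member, how do the two new bonds stand against each other? C1-S7 and C3-C8 are about equally far along at the transition state of the cyano member.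

Evenness is a separate question: how closely do the two bonds keep pace across the pair? The synchronicity at the transition state of the bromo member, 0.94, is smaller than that at the transition state of the cyano member, 1.00.

And the place of the saddle point along the path? The transition state is central in both members.

What remains is the end of the step, the drawn product with C3-C8 and C1-S7 in place in each member. How do the two sides compare in energy? The reaction energy in electronic energy between the separate, relaxed molecules of the two sides at ωB97M-V/def2-TZVP//B3LYP-D3(BJ)/def2-SVP in the gas phase for the bromo member, -9.5 kcal/mol, is lower than that for the cyano member, -7.0 kcal/mol.

Last, the barriers once again: the barrier in electronic energy above the separated molecules at B3LYP-D3(BJ)/def2-SVP in the gas phase for the cyano member, 15.9 kcal/mol, is higher than that for the bromo member, 14.3 kcal/mol.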